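`c1ccc([C:9]2=[C:3](C3CCC3)[C:5](=[O:7])[C:8](=[O:1])[O:10]2)cc1`

How far does the barrier for pushing carbon monoxide out of this five-membered ring move when the group on C3 is propanoyl in place of cyclobutyl? The cyclobutyl member is `O=C1OC(c2ccccc2)=C(C2CCC2)C1=O` and the propanoyl member is `CCC(=O)C1=C(c2ccccc2)OC(=O)C1=O`. With labels, the cyclobutyl step reads `c1ccc([C:9]2=[C:3](C3CCC3)[C:5](=[O:7])[C:8](=[O:1])[O:10]2)cc1>>[O+:1]#[C-:8].c1ccc([C:9](=[O:10])[C:3](C2CCC2)=[C:5]=[O:7])cc1`, and the propanoyl member carries the same labels on the same ring atoms.

Reading the drawing: the ring is C3, C5, C8, O10 and C9. C8 leaves with O1 as carbon monoxide. Two bonds break, O10-C8 and C8-C5, and the ring opens to a chain. O10-C9 rises to a double bond, C5-C3 rises to a double bond, C8-O1 rises to a triple bond, and C3-C9 drops to a single bond.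

The group that differs sits on C3. C3 keeps both of its ring neighbours, C5 and C9, and loses no bond as drawn. C5 stands next to C3, and C5 is the atom that gives up C8. In one member, C3 carries a four-membered carbon ring through a ring carbon. In the other, it carries a carbonyl carbon with an ethyl chain on it.

Open points for later me: how high is each barrier? Does the swap on C3 touch C8-C5, the breaking bond nearer the group? Does it touch O10-C8? Where does each member end up?

For the energies, what follows is electronic energy at ωB97M-V/def2-TZVP on geometries from B3LYP-D3(BJ)/def2-SVP in the gas phase wherever nothing else is named, with each barrier counted from the reactant at its lowest located minimum. In the calculation, from the cyclobutyl member to the propanoyl member the barrier in electronic energy above the reactant at its lowest located minimum at ωB97M-V/def2-TZVP//B3LYP-D3(BJ)/def2-SVP in the gas phase goes down by 2.6 kcal/mol, from 32.2 kcal/mol to 29.6 kcal/mol.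

Now the transition states, starting at C5, the neighbour of C3. For the bond from there to C8, C8-C5 at the transition state of the propanoyl member, 2.09 Å, is shorter than that bond at the transition state of the cyclobutyl member, 2.13 Å. Then O10-C8, the other bond at C8, and the share of its change each bond has made. Here bond orders are Wiberg bond orders in the IAO basis, at B3LYP-D3(BJ)/def2-SVP. The two members are about the same in the O10-C8 distance, the share of its change in bond order that O10-C8 has made and the share of its change in bond order that C8-C5 has made, all at the transition state.

Next, each member on its own. The optimised structure has O10-C8 at 2.11 Å and C8-C5 at 2.13 Å at the transition state of the cyclobutyl member, and at the transition state of the cyclobutyl member, C8-C5 is less advanced than O10-C8. Over in the propanoyl member, the structure has O10-C8 at 2.09 Å and C8-C5 at 2.09 Å at the transition state of the propanoyl member, and O10-C8 is further along than C8-C5 at the transition state of the propanoyl member.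

Position along the path, for both: the transition state is late in both members.

Where does the step end, once carbon monoxide and the open chain are separate molecules? The cyclobutyl member comes to a reaction energy of 15.9 kcal/mol in electronic energy between the separate, relaxed molecules of the two sides at ωB97M-V/def2-TZVP//B3LYP-D3(BJ)/def2-SVP in the gas phase for the cyclobutyl member. The propanoyl member comes to a reaction energy of 11.0 kcal/mol in electronic energy between the separate, relaxed molecules of the two sides at ωB97M-V/def2-TZVP//B3LYP-D3(BJ)/def2-SVP in the gas phase for the propanoyl member. Side by side, the reaction energy in electronic energy between the separate, relaxed molecules of the two sides at ωB97M-V/def2-TZVP//B3LYP-D3(BJ)/def2-SVP in the gas phase for the propanoyl member, 11.0 kcal/mol, is lower than that for the cyclobutyl member, 15.9 kcal/mol.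

Last comes the barrier pair from the geometry calculation, where the barrier in electronic energy above the reactant at its lowest located minimum at B3LYP-D3(BJ)/def2-SVP in the gas phase for the cyclobutyl member, 34.2 kcal/mol, and that for the propanoyl member, 33.6 kcal/mol, are about the same.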